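Which bonds change in the step `N#C[c:2]1[cH:6][cH:9]o[cH:4]1.CC1(C)CC(C)(C)[C:8]1=[S:7]>>CC1(C)CC(C)(C)[C:8]12[C@H:4]1O[C@H:9]([CH:6]=[C:2]1C#N)[S:7]2`, and what stands on each side of it?

The reacting carbons of the furan ring, C4 and C9, each carry one hydrogen and are both bonded to the ring oxygen; the cyano group stands on C2, the neighbour of C4, and the neighbour of C9, C6, carries one hydrogen. In the other molecule, the reacting carbon C8 is double-bonded to the sulfur S7 and belongs to a four-membered ring of carbons, where it lies between two ring carbons that each bear two methyl groups.

As drawn, from left to right, this step is a hetero-Diels-Alder reaction of a diene with a thiocarbonyl compound.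

The diene is the carbon chain C4, C2, C6, C9 of the cyanofuran, and the thiocarbonyl group is C8 and S7. The right side holds a single molecule that contains both partners. Two bonds form, C4-C8 and C9-S7, and no bond breaks outright. C8-S7 drops to a single bond. C4-C2 drops to a single bond, C6-C9 drops to a single bond, and C2-C6 rises to a double bond. The new six-membered ring runs through C4, C2, C6, C9, S7 and C8, and the oxygen bridges its two members C4 and C9. C4 now bears hydrogen, oxygen, C2 and C8, while C9 bears hydrogen, oxygen, C6 and S7. C8 is the spiro atom shared by the new ring and the four-membered ring. The cyano group stands on C2, now a carbon of the double bond.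

One set of geometries, optimised at B3LYP-D3(BJ)/def2-SVP, serves both levels; the energies are electronic, in the gas phase; reaction energies are differences between the separate, relaxed molecules of the two sides.

From B3LYP-D3(BJ)/def2-SVP to ωB97M-V/def2-TZVP this step's reaction energy goes from -4.6 kcal/mol to -7.4 kcal/mol, a shift of -2.8 kcal/mol.

For this class (160 counted steps), the shift has a median of -3.8 kcal/mol, eight of ten from -5.9 kcal/mol to -1.6 kcal/mol; this step is among those counted and lies inside that span.

For a further step in this class, its reaction energy at B3LYP-D3(BJ)/def2-SVP less 3.8 kcal/mol stands for the one at ωB97M-V/def2-TZVP, usually to within 2.2 kcal/mol, that span's farthest reach from its median; it is the shift's spread that the margin measures: how near either level comes to the true value is another matter; a margin of more than half the median (2.2 kcal/mol on 3.8 kcal/mol) leaves the sign of the shift settled in eight cases of ten and its size open between -5.9 kcal/mol and -1.6 kcal/mol: what carries over is which way, not how far.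

This step by the rule: -4.6 kcal/mol less 3.8 kcal/mol comes to -8.4 kcal/mol, where ωB97M-V/def2-TZVP gives -7.4 kcal/mol; the two values lie 1.0 kcal/mol apart, inside the margin; if the 3.8 kcal/mol is left out, the gap comes to 2.8 kcal/mol.

How often such an estimate holds was counted on some computed cases of the class; for further cases it may hold less often.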